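`CCC[C:8]#[N+:3][S-:6].C1CC1[CH:4]=[CH2:2]>>CCC[C:8]1=[N:3][S:6][C@@H:4](C2CC2)[CH2:2]1`

`CCC[C:8]#[N+:3][S-:6].COC(=O)O[CH:4]=[CH2:2]>>CCC[C:8]1=[N:3][S:6][C@@H:4](OC(=O)OC)[CH2:2]1`

The two reactions drawn here belong to one class: read from left to right, each is a 1,3-dipolar cycloaddition of a nitrile sulfide to an alkene.

Common to the cyclopropyl member and the methoxycarbonyloxy member is the nitrile sulfide: a propyl chain sits on C8, C8 is triply bonded to N3, and N3 is bonded to S6, with the positive formal charge on N3 and the negative one on S6. Common as well is the alkene core, in which the terminal methylene carbon C2 is double-bonded to C4, a carbon with one hydrogen. Two bonds form in each reaction, C8-C2 and S6-C4, and no bond is drawn as breaking. In the same step C2-C4 drops to a single bond, and C8-N3, drawn triple in the reactant, is drawn double in the product. The one group that is changed stands directly on C4, an atom that takes up the new bond to S6. In the cyclopropyl member this group is a cyclopropyl ring, bonded to C4 through one of its carbons; in the methoxycarbonyloxy member an oxygen is bonded to C4, and that oxygen leads on to a carbonyl carbon that carries a methoxy group. Each product holds a five-membered ring of one sulfur, one nitrogen and three carbons, and no formal charges. That ring runs C8, N3, S6, C4, C2 and back to C8, with the propyl chain on C8 and the changed group on C4.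

No structure is optimised anew for either level: the geometries are those of B3LYP-D3(BJ)/def2-SVP; the zero of both barriers is the separated molecules; the barriers are told in electronic energy, in the gas phase; no lower barrier is named where the two lie within 1.0 kcal/mol.

At B3LYP/def2-SVP the calculation gives 12.0 kcal/mol for the cyclopropyl member and 14.2 kcal/mol for the methoxycarbonyloxy member; the gap is 2.2 kcal/mol, and the lower barrier is the cyclopropyl member's.

At B3LYP-D3(BJ)/def2-SVP, the cyclopropyl member has a barrier of 4.2 kcal/mol and the methoxycarbonyloxy member one of 4.2 kcal/mol; no gap shows to the tenth: too close to call.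

Set against B3LYP/def2-SVP, B3LYP-D3(BJ)/def2-SVP moves the cyclopropyl member's barrier by -7.8 kcal/mol and the methoxycarbonyloxy member's by -10.0 kcal/mol; with its sign, as the methoxycarbonyloxy member's barrier less the cyclopropyl member's, the gap reads +2.2 kcal/mol and then 0.0 kcal/mol: a move of 2.2 kcal/mol.

Over 522 counted pairs, made of 364 reactions of this class, a gap moves by 0.6 kcal/mol in the median where a barrier moves by 9.3 kcal/mol (sizes alone), and by 1.8 kcal/mol or less in eight pairs of ten; of the 317 pairs whose gap is called at B3LYP/def2-SVP, the order is kept at B3LYP-D3(BJ)/def2-SVP by 227, turned round by 8 and too close to call for 82; this pair is one of those counted.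

If a further pair of this class is in question, the gap at B3LYP/def2-SVP stands for the gap at B3LYP-D3(BJ)/def2-SVP, give or take 1.8 kcal/mol in eight cases of ten; the barriers themselves move at least twice as far: 9.3 kcal/mol in the median against 0.6 kcal/mol; the 1.8 kcal/mol comes from the spread of the gaps' moves and holds nothing of the error of either level.

For this pair the gap's move is 2.2 kcal/mol: beyond the 1.8 kcal/mol of eight in ten; the cyclopropyl member has the lower barrier at B3LYP/def2-SVP; at B3LYP-D3(BJ)/def2-SVP the two are too close to call.

How often such an estimate holds was counted on some computed cases of the class; for further cases it may hold less often.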